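`FC(F)(F)C[C:2](CC(F)(F)F)=[O+:9][O-:7].[OH2:4]`

Let me start with what is drawn. C2 carries two methylene groups, and each methylene group carries a trifluoromethyl group. The two arms are identical as drawn. C2 is also double-bonded to O9, which has a formal positive charge. O9 is joined to O7, which has a formal negative charge. The other partner is water, with O4 bonded to H4. I write the step down: `FC(F)(F)C[C:2](CC(F)(F)F)=[O+:9][O-:7].[OH2:4]>>FC(F)(F)C[C:2](CC(F)(F)F)([O:9][OH:7])[OH:4]`.

The step drawn here, read from left to right, is a gas-phase addition of the O-H bond of a single water or alcohol molecule across a carbonyl oxide.

Now I count what has to change. C2-O4 forms. O7-H4 forms. O4-H4 breaks. C2-O9 drops to a single bond. So H4 passes from O4 to O7, and O4 lands on C2. C2 ends with four single bonds: two to the methylene groups, one to O9 and one to O4. O7 ends bonded to O9 and the former H4. Two bonds form and one breaks.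

Before any number I fix my terms. Barriers are counted from the complex of the two partners; unless something else is named they are given in electronic energy, in the gas phase, at B3LYP-D3(BJ)/def2-SVP. By bond order is meant the Wiberg bond order in the IAO basis, by charge the IAO charge.

I follow the path from the reactant end. I look at C2-O4, O7-H4 and O4-H4. In the calculation, 3% into the stretch of the path in which the bonds change, the electronic energy at B3LYP-D3(BJ)/def2-SVP in the gas phase stands at 4.1 kcal/mol above the complex of the two partners; C2-O4 is 2.30 Å long (bond order 0.13), O7-H4 is 1.78 Å long (0.12), O4-H4 is 1.00 Å long (0.76).

Where does the transition state lie? The transition state lies at 34% of the stretch of the path in which the bonds change.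

How high does the path stand there? The calculation finds a barrier in electronic energy above the complex of the two partners at B3LYP-D3(BJ)/def2-SVP in the gas phase that comes to 6.6 kcal/mol. Beside it I set a barrier in electronic energy above the complex of the two partners at ωB97M-V/def2-TZVP//B3LYP-D3(BJ)/def2-SVP in the gas phase that comes to 8.8 kcal/mol.

How far have the three bonds come by that point? The three forming and breaking bonds have made 26% of their change in bond order at the transition state, on average: by that measure (under 40% early, over 60% late) it is early; where it lies on the way, in per cent of the stretch, is another measure.

Do O7-H4 and O4-H4 change one after the other or together? Along the path O7-H4 and O4-H4 change together.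

Which of these two bonds is further along at the transition state? O7-H4 and O4-H4 are about equally far along at the transition state.

Where does each of the three bonds reach half of its change? C2-O4 reaches half of its change at 44% of the stretch of the path in which the bonds change; O7-H4 reaches half of its change at 44% of that stretch; O4-H4 reaches half of its change at 45% of that stretch.

The path has a single stage.

Next I return to C2-O4, O7-H4 and O4-H4. On the computed path, 78% into the stretch of the path in which the bonds change, the electronic energy at B3LYP-D3(BJ)/def2-SVP in the gas phase stands at 21.2 kcal/mol below the complex of the two partners; C2-O4 is 1.61 Å long (bond order 0.84), O7-H4 is 0.99 Å long (0.74), O4-H4 is 1.66 Å long (0.13). The point at 78% of that stretch is not the path's end: its energy stands 13.2 kcal/mol above the minimum at the product end of the path. The calculation gives a reaction energy of -34.4 kcal/mol in electronic energy between the minima at the two ends of the path at B3LYP-D3(BJ)/def2-SVP in the gas phase.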